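I start from the drawing: `CS(=O)(=O)[N:3]=[N+:8]=[N-:2].CN(C)C(=O)[C:9]#[CH:1]>>CN(C)C(=O)[c:9]1[n:2][n:8][n:3](S(C)(=O)=O)[cH:1]1`. Two bonds have to form, N3-C1 and N2-C9. Nothing is drawn as breaking. N3 carries the sulfonyl group, N8 carries the formal plus charge, and N2 carries the formal minus charge. C9 holds the dimethylamide group and C1 holds the hydrogen. C1-C9 is a triple bond in the alkyne and a ring bond in the product. The ring closes over five atoms: N3, N8, N2, C9 and C1. I commit to that reading. As drawn, from left to right, this step is a 1,3-dipolar cycloaddition of an azide to an alkyne.

Now the open questions. How high is the saddle point above the two molecules? Is that one number or several? What happens to it when I keep the geometries and change the method? What does a continuum solvent do to it? Where does the step end?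

A barrier needs a convention, and I fix mine now. The level is ωB97M-V/def2-TZVP//B3LYP-D3(BJ)/def2-SVP in the gas phase, the energies are given in electronic energy and a barrier is counted from the separated molecules, unless something else is named. My reference number is a barrier of 18.0 kcal/mol above the separated molecules, in electronic energy at ωB97M-V/def2-TZVP//B3LYP-D3(BJ)/def2-SVP in the gas phase.

Next I hold the structures still and swap the method. On the geometries optimised at B3LYP-D3(BJ)/def2-SVP, the saddle point's and those of the minima on both sides, the barrier in electronic energy above the separated molecules in the gas phase comes to 12.6 kcal/mol at B3LYP-D3(BJ)/def2-SVP, 18.6 kcal/mol at B3LYP/6-31G(d), 17.1 kcal/mol at M06-2X/6-311+G(d,p), 15.0 kcal/mol at PBE0-D3(BJ)/def2-TZVP and 18.0 kcal/mol at ωB97M-V/def2-TZVP. I take the shifts in turn, each against the method that made the geometries. From B3LYP-D3(BJ)/def2-SVP to B3LYP/6-31G(d)//B3LYP-D3(BJ)/def2-SVP the barrier, counted from the separated molecules, rises by 6.0 kcal/mol; both barriers are in electronic energy in the gas phase. Next, from B3LYP-D3(BJ)/def2-SVP to M06-2X/6-311+G(d,p)//B3LYP-D3(BJ)/def2-SVP the barrier, counted from the separated molecules, rises by 4.5 kcal/mol; both barriers are in electronic energy in the gas phase. Then, from B3LYP-D3(BJ)/def2-SVP to PBE0-D3(BJ)/def2-TZVP//B3LYP-D3(BJ)/def2-SVP the barrier, counted from the separated molecules, rises by 2.4 kcal/mol; both barriers are in electronic energy in the gas phase.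

Last come the continuum solvents. At B3LYP-D3(BJ)/def2-SVP, in electronic energy, a conductor-like polarizable continuum model of acetonitrile in place of the gas phase raises the barrier, counted from the separated molecules, by 2.7 kcal/mol. Then, at B3LYP-D3(BJ)/def2-SVP, in electronic energy, a conductor-like polarizable continuum model of toluene in place of the gas phase raises the barrier, counted from the separated molecules, by 1.5 kcal/mol. One more case remains. At B3LYP-D3(BJ)/def2-SVP, in electronic energy, the SMD (solvation model based on density) continuum model of toluene in place of the gas phase moves the barrier, counted from the separated molecules, by 0.1 kcal/mol: the two values count as about the same.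

That leaves the end of the step. The path ends at a -63.4 kcal/mol reaction energy between the minima at the two ends of the path, in electronic energy at ωB97M-V/def2-TZVP//B3LYP-D3(BJ)/def2-SVP in the gas phase. The calculation also has a -61.4 kcal/mol reaction energy between the minima at the two ends of the path, in electronic energy at B3LYP-D3(BJ)/def2-SVP in the gas phase.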